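`Fc1c(F)c(F)c([C:7]([CH:10]=[C:1]=[O:9])=[O:6])c(F)c1F.CO[C:3]#[CH:4]>>CO[c:3]1[o:6][c:7](-c2c(F)c(F)c(F)c(F)c2F)[cH:10][c:1](=[O:9])[cH:4]1`

`F[C:7]([CH:10]=[C:1]=[O:9])=[O:6].CO[C:3]#[CH:4]>>CO[c:3]1[o:6][c:7](F)[cH:10][c:1](=[O:9])[cH:4]1`

One class holds both reactions shown: taken from left to right as drawn, either one is a [4+2] cycloaddition of an alpha-oxoketene with an alkyne to a 4H-pyran-4-one.

Both reactions start from the same alkyne, whose C3 bears a methoxy group and whose C4 bears hydrogen, and from an alpha-oxoketene with the same core: O6 doubly bonded to C7, C7 singly bonded to C10, and C10 doubly bonded to C1, which is also doubly bonded to O9. The right-hand side of each reaction is one molecule, a six-membered ring of O6, C3, C4, C1, C10 and C7, with O9 as a carbonyl oxygen on C1. This molecule has two bonds that the left-hand side lacks: O6-C3 forms and C1-C4 forms. No connection between two atoms is gone. With the ring written in localised bonds, O6-C7 drops to a single bond, C10-C1 drops to a single bond, C7-C10 rises to a double bond, and the triple bond C3-C4 is a double bond in the ring. The one changed group stands on C7: the pentafluorophenyl member carries a pentafluorophenyl ring there, the fluoro member a fluorine atom. On both sides of each reaction, that group therefore sits on an atom whose bonds to O6 and C10 change. C7 is joined to O6, an end of the new bond O6-C3, and stands two bonds from C1, an end of the new bond C1-C4.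

The four numbers rest on the structures optimised at B3LYP-D3(BJ)/def2-SVP, on which the harmonic frequencies are computed at the same level; lower means further towards the negative; at 1.0 kcal/mol or less apart, two reaction energies are too close to call; only the kind of energy changes; level and medium stay B3LYP-D3(BJ)/def2-SVP and the gas phase; a reaction energy is, for both members, the difference between the separate, relaxed molecules of the two sides, left-hand side subtracted from right-hand side; a molecule's zero-point-corrected energy takes in, beside the electronic energy, the energy that its harmonic vibrations keep at absolute zero.

In electronic energy the reaction energy of the pentafluorophenyl member is -75.9 kcal/mol and that of the fluoro member -60.9 kcal/mol; the pentafluorophenyl member's reaction energy is the lower of the two, by 15.0 kcal/mol.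

The pentafluorophenyl member's reaction energy in the zero-point-corrected energy amounts to -70.3 kcal/mol, the fluoro member's to -55.5 kcal/mol: the pentafluorophenyl member is lower in reaction energy by 14.8 kcal/mol.

The difference, the fluoro member's reaction energy less the pentafluorophenyl member's, is what a formal exchange would cost or give: the fluoro member's reaction forwards together with the pentafluorophenyl member's backwards.

From electronic energy to the zero-point-corrected energy, +5.6 kcal/mol is the shift of the pentafluorophenyl member's reaction energy and +5.4 kcal/mol that of the fluoro member's; the difference between the two changes by 0.2 kcal/mol, from +15.0 kcal/mol to +14.8 kcal/mol.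

For 333 pairs from 229 reactions of the class, a reaction energy shifts by 5.6 kcal/mol in the median, a difference by 0.1 kcal/mol (sizes only); eight in ten differences change by 0.3 kcal/mol at most; a lower member is named in electronic energy in 217 pairs; in the zero-point-corrected energy that member stays lower in 214, gives way in none, and the call is too close in 3; this pair is part of that count.

If a further pair from the class is to be judged, take the difference as it stands in electronic energy and use that value in the zero-point-corrected energy: eight pairs out of ten stay within 0.3 kcal/mol; of the 217 ranked pairs the ranking survives in 214; one reaction energy alone shifts by 5.6 kcal/mol in the median, at least double the 0.1 kcal/mol of a difference; the accuracy of the harmonic treatment is not what these counts test.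

For this pair the rule is off by 0.2 kcal/mol, a miss within the 0.3 kcal/mol that covers eight pairs in ten; in electronic energy as in the zero-point-corrected energy, the lower reaction energy belongs to the pentafluorophenyl member.

How often such an estimate holds was counted on some computed cases of the class; for further cases it may hold less often.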